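`N#C/[CH:9]=[CH:3]/[CH:2]=[CH2:7].c1coc([C:8](c2ccco2)=[S:4])c1`

As drawn, a cyano group sits on C9 and two furan rings sit on C8, while C7 is a bare methylene end and S4 carries no group at all: `N#C/[CH:9]=[CH:3]/[CH:2]=[CH2:7].c1coc([C:8](c2ccco2)=[S:4])c1>>N#C[C@H:9]1[CH:3]=[CH:2][CH2:7][S:4][C:8]1(c1ccco1)c1ccco1`.

As drawn, from left to right, this step is a hetero-Diels-Alder reaction of a diene with a thiocarbonyl compound.

On the left stand two molecules. The diene `[CH2:7]=[CH:2]/[CH:3]=[CH:9]/C#N` is an open chain of four carbons in the sequence C7, C2, C3, C9, with its double bonds drawn at C2-C7 and C9-C3. The cyano group on C9 makes this chain unsymmetrical, and its two ends are plainly different: one is a methylene, the other a carbon with a hydrogen and the cyano group. The partner `[S:4]=[C:8](c1ccco1)c1ccco1` has a carbon-sulfur double bond, C8-S4. Each of its furan rings is attached through the ring carbon next to the ring oxygen.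

On the right stands a single molecule, `N#C[C@H]1C=CCSC1(c1ccco1)c1ccco1`. It holds a six-membered ring with one sulfur atom in it.

Two bonds are new on this side. C9-C8 forms between the cyano-bearing carbon and the carbon with the two furan rings, and C7-S4 forms between the methylene end and sulfur. Three drawn double bonds are gone: C8-S4 drops to a single bond, C9-C3 drops to a single bond, and C2-C7 drops to a single bond. C3-C2, drawn single in the diene, rises to a double bond. C9 becomes a stereocentre, drawn with one definite configuration. C8 bears two identical furan rings and is no stereocentre.

Each reaction energy is the difference between the separate, relaxed molecules of the two sides: what the product side has, less what the reactant side has; the level is B3LYP-D3(BJ)/def2-SVP in the gas phase, for geometries and harmonic frequencies too; the class is one in which two molecules become one.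

This step's reaction energy: -21.2 kcal/mol in electronic energy, -18.1 kcal/mol with zero-point energy; the correction is +3.1 kcal/mol.

Joining two molecules into one turns part of their free motion into vibrations; each vibration holds zero-point energy even at absolute zero, and the product side carries more of that energy: the surplus is the correction.

Over 30,156 computed steps of every class in which two molecules become one (up to 28 non-hydrogen atoms), the corrections centre on a median of +4.5 kcal/mol, with four in five between +3.4 kcal/mol and +5.6 kcal/mol; for a similar step of a class not counted here the rule by the count of molecules says: add 4.5 kcal/mol to its electronic reaction energy; margin 1.1 kcal/mol. That margin comes from the classes counted, most of them cycloadditions, and holds less often outside them.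

In this one class 160 steps are counted: median correction +3.9 kcal/mol, four fifths of them between +3.1 kcal/mol and +4.7 kcal/mol; the step told here stands at the lower end of that range.

Knowing the class sharpens the estimate: add 3.9 kcal/mol to the electronic reaction energy of a further step to reach the one with zero-point energy, margin 0.8 kcal/mol, and at least four in five of the counted corrections lie that near the median; neither margin says how accurate a reaction energy is at this level: each measures the spread of the correction.

This step by the count of molecules: -16.7 kcal/mol, against -18.1 kcal/mol from the calculation, a gap of 1.4 kcal/mol, outside the count's margin of 1.1 kcal/mol.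

The class's rule, worked likewise: -21.2 kcal/mol plus 3.9 kcal/mol gives -17.3 kcal/mol, and that lies 0.8 kcal/mol from the computed -18.1 kcal/mol, inside the class's margin of 0.8 kcal/mol; on this step the class's rule is the closer of the two. On the same geometries the more reliable ωB97M-V/def2-TZVP gives this step an electronic reaction energy of -30.4 kcal/mol.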